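Notes to self on a forecast made blind, set against the calculation. What the forecaster could see: the two drawn reactants, the product, the list of bonds that change, the level and the medium. What it could not see: any length, any energy, any bond order. The reactants are `CC#[N+][O-]` and `C=C(COC)C(=O)OC`, and the labelled reaction is `C[C:8]#[N+:3][O-:4].COC[C:6](C(=O)OC)=[CH2:5]>>COC[C@:6]1(C(=O)OC)[C:8](C)=[N:3][O:4][CH2:5]1`. Reading off the drawing: C8-C6 forms and O4-C5 forms, and the product `COC[C@@:6]1(C(=O)OC)[CH2:5][O:4][N:3]=[C:8]1C` holds a ring of five atoms. C6 carries the ester group and the methoxymethyl group, C5 is a methylene end, and C8 carries a methyl group. For the names used below, partner A is `C[C:8]#[N+:3][O-:4]`, which bears N3, O4 and C8, and partner B is `[CH2:5]=[C:6](COC)C(=O)OC`, which bears C5 and C6.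

The forecast, in brief. The forecaster reasoned that the ester group would make C5 the electrophilic and open end of the alkene. It mistook C8 for the nucleophilic end of the dipole, which in a nitrile oxide is the oxygen, so it expected the natural pairing to send C8 to C5. On that premise the forecaster judged the pairing asked about to be a mismatch, and it expected the two groups on C6 and the methyl group on C8 to add to the cost. The barrier should then lie toward the top of the range for additions of this kind. On the lengths, the forecaster argued that C8-C6 should lag somewhat, while O4 could come closer to the open C5 than it usually would. The two forming bonds were expected to be alike in length, with O4-C5 guessed as the slightly longer one. The forecaster reasoned that the reaction should release much energy, so it expected long forming bonds at the saddle point.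

Now the calculation, geometry before energies. The reacting atoms form a ring of five atoms at the saddle point, with the ester carbonyl group s-trans to the C5-C6 double bond, and the vibrational analysis shows a single imaginary frequency of 431i cm-1. The optimised saddle point has C8-C6 at 2.26 Å at the transition state. On this carbon-carbon distance, the forecast of 2.25 Å for C8-C6 came out 0.01 Å too short, which counts as a hit. The other forming bond appears as O4-C5 at 2.10 Å. The forecast of 2.30 Å for O4-C5 came out 0.20 Å too long. For reference, the ring as finished has C8-C6 at 1.53 Å at the product end of the path and O4-C5 at 1.44 Å.

Next question: how far have the bonds come at that point? A convention to fix for my later self: the bond orders are of Wiberg's kind, in the IAO basis and the charges are IAO charges, at B3LYP-D3(BJ)/def2-SVP. Bond by bond, C8-C6 has made 28% of its change in bond order at the transition state, and O4-C5 has made 35% of its change in bond order. As a single figure, the two forming bonds have made 31% of their change in bond order on average. Where the saddle point sits on the path: the blind forecast that the transition state would be early holds: this is an early transition state. About the course of the path, the path has a single stage, and along the path O4-C5 and C8-C6 change together.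

Then what it costs to get there. The convention for energies: unless something else is named, an energy here is an electronic energy at ωB97M-V/def2-TZVP on geometries from B3LYP-D3(BJ)/def2-SVP in the gas phase, and a barrier is counted from the separated molecules. Splitting the climb into its parts, the 21.0 kcal/mol of electronic energy to distort partner A, the 10.5 kcal/mol of electronic energy to distort partner B and the electronic interaction energy of -24.9 kcal/mol between them add up to the barrier of 6.6 kcal/mol in electronic energy above the separated molecules at B3LYP-D3(BJ)/def2-SVP in the gas phase. That split belongs to the level of the geometry, and I want the other levels beside it. Single points on the same structures include a 9.1 kcal/mol barrier in electronic energy above the separated molecules at M06-2X/6-31G(d)//B3LYP-D3(BJ)/def2-SVP in the gas phase. A further functional, with two basis sets, returns a 10.4 kcal/mol barrier in electronic energy above the separated molecules at ωB97X-D/def2-SVP//B3LYP-D3(BJ)/def2-SVP in the gas phase and a 12.8 kcal/mol barrier in electronic energy above the separated molecules at ωB97X-D/6-311+G(d,p)//B3LYP-D3(BJ)/def2-SVP in the gas phase. The other end of the reaction comes out as a reaction energy of -46.2 kcal/mol in electronic energy between the separate, relaxed molecules of the two sides at ωB97M-V/def2-TZVP//B3LYP-D3(BJ)/def2-SVP in the gas phase. The number to keep for this step is an 11.6 kcal/mol barrier in electronic energy above the separated molecules at ωB97M-V/def2-TZVP//B3LYP-D3(BJ)/def2-SVP in the gas phase. Against that figure, the blind forecast of 16.0 kcal/mol for the barrier in electronic energy above the separated molecules at ωB97M-V/def2-TZVP//B3LYP-D3(BJ)/def2-SVP in the gas phase came out 4.4 kcal/mol too high.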